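`C[CH:3]([C:6]#N)[CH:9]=[O:8]`

Student: What does it do to the barrier of this cyano shift if the hydrogen on C9 is replaced by an amino group?

Look at the drawn structures. The hydrogen member is `C[CH:3]([C:6]#N)[CH:9]=[O:8]`, and its product is `C/[CH:3]=[CH:9]\[O:8][C:6]#N`. The amino member is `C[CH:3]([C:6]#N)[C:9](N)=[O:8]`, giving `C/[CH:3]=[C:9](/N)[O:8][C:6]#N`. In both reactants C3 bears a methyl group, a hydrogen, the cyano carbon C6 and the carbonyl carbon C9. Between reactant and product C3-C6 breaks and C6-O8 forms. C3-C9 rises to a double bond, and C9-O8 drops to a single bond. The four reacting atoms C3, C6, O8 and C9 form a ring of four atoms at the transition state. The group that varies sits on C9. C9 itself makes and breaks no bond to a new neighbour, but it is bonded to both C3 and O8, and both of its bonds within the ring change their order.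

From the structures alone, a forecaster reasoned that the departing cyano group would carry electron density with it. The forecaster pictured a cyanide-like fragment over a positively charged frame of C3, C9 and O8. It reasoned that the lone pair of the amino group would spread out the positive charge on C9 and would push density onto O8. A hydrogen on C9 was thought to offer nothing of that kind. The forecaster thought that the amino group would also stabilise the reactant, which should limit the gain. It expected the effect at the transition state to outweigh this, and it expected the amino member to have the clearly lower barrier.

A word on conventions before any energy: the level is B3LYP-D3/TZVP in the gas phase and the energies are given in electronic energy, unless something else is named; a barrier is counted from the reactant as the data set optimised it on its own. The energies are the RGD1 data set's own, at B3LYP-D3/TZVP; the set assigned each saddle point to its reaction with a trained classifier and reports no path followed from any of them at a DFT level; bond orders and charges are ours, at B3LYP-D3(BJ)/def2-SVP on the data set's geometries. Which member comes out where: the blind forecast that the amino member would have the lower barrier holds: the barrier in electronic energy at B3LYP-D3/TZVP in the gas phase (above the reactant as the data set optimised it on its own) for the amino member, 88.0 kcal/mol, is lower than that for the hydrogen member, 90.6 kcal/mol. For the size of the gap, the blind forecast of 5.0 kcal/mol for the gap by which the amino member would lie below the other, both barriers taken in electronic energy at B3LYP-D3/TZVP in the gas phase (above the reactant as the data set optimised it on its own), came out 2.4 kcal/mol too large. Stated directly, the barrier in electronic energy at B3LYP-D3/TZVP in the gas phase (above the reactant as the data set optimised it on its own) of the amino member lies 2.6 kcal/mol below that of the hydrogen member.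

Now set the two transition states side by side. The amino group sits next to C3, and the bond to ask about is C3-C6. Here C3-C6 at the transition state of the hydrogen member, 1.90 Å, is shorter than that bond at the transition state of the amino member, 1.95 Å. The remaining measures involve bond orders, and the bond orders are of Wiberg's kind, in the IAO basis, at B3LYP-D3(BJ)/def2-SVP on the data set's geometries. For these, the two members are about the same in the C6-O8 distance, the mean share of their change in bond order that the two forming and breaking bonds have made and the synchronicity, all at the transition state. What is left is the product side of each step, where the reaction energy in electronic energy at B3LYP-D3/TZVP in the gas phase (between the molecules of the two sides, each as the data set optimised it on its own) for the amino member, 46.1 kcal/mol, is higher than that for the hydrogen member, 26.7 kcal/mol.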